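`CC(C)[C:2]#[N+:7][O-:5].CO[C:9]#[CH:3]>>CO[c:9]1[c:2](C(C)C)[n:7][o:5][cH:3]1`

`CC(C)[C:2]#[N+:7][O-:5].C[C:9]#[CH:3]>>CC(C)[c:2]1[n:7][o:5][cH:3][c:9]1C`

The two reactions drawn here belong to one class: read from left to right, each is a 1,3-dipolar cycloaddition of a nitrile oxide to an alkyne.

The methoxy member and the methyl member differ at one spot: the group on C9 of the alkyne is a methoxy group in the methoxy member and a methyl group in the methyl member. Every other atom in the two drawings is the same. One partner in both reactions is a nitrile oxide: C2 carries an isopropyl group and is triple-bonded to N7, which has a formal plus charge and carries O5, with a formal minus charge. The other partner is a terminal alkyne, with C9 triple-bonded to C3 and one hydrogen on C3. In the methoxy member that alkyne is methoxyacetylene, in the methyl member propyne. In both reactions two new bonds form, C2-C9 and O5-C3, and nothing breaks outright: C2 stays joined to N7, N7 to O5, and C9 to C3. The changed group sits directly on a reacting atom, C9, which is one end of the new bond C2-C9. Each product has a five-membered ring running O5, N7, C2, C9, C3 and back to O5: an isoxazole with the isopropyl group on C2, the hydrogen on C3 and, on C9, the methoxy group in the methoxy member or the methyl group in the methyl member.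

Every barrier below is an electronic energy at B3LYP-D3(BJ)/def2-SVP; either member's barrier starts from the separated molecules; the geometries come from the gas phase for both media; gaps of 1.0 kcal/mol or less are left uncalled.

In the gas phase the barrier is 9.8 kcal/mol for the methoxy member and 12.7 kcal/mol for the methyl member: the two lie 2.9 kcal/mol apart, and the methoxy member has the lower barrier.

In a conductor-like polarizable continuum model of acetonitrile the calculation gives 12.8 kcal/mol for the methoxy member and 14.6 kcal/mol for the methyl member; the gap is 1.8 kcal/mol, and the lower barrier is the methoxy member's.

The barriers move by +3.0 kcal/mol for the methoxy member and by +1.9 kcal/mol for the methyl member between the gas phase and the conductor-like model of acetonitrile; taken as the methyl member's barrier less the methoxy member's, the gap is +2.9 kcal/mol in the gas phase and +1.8 kcal/mol in the conductor-like model of acetonitrile, a move of 1.1 kcal/mol.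

With 182 pairs of 139 reactions of this class counted, the same change of medium moves a barrier by 2.0 kcal/mol in the median and a pair's gap by 0.3 kcal/mol, sizes without sign; eight of ten gaps move by 0.9 kcal/mol or less; where the gap is called in the gas phase, in 99 pairs, the order holds in the conductor-like model of acetonitrile in 86, turns in none and is too close to call in 13; this pair is one of those counted.

As for a further pair of this class, the gap in the conductor-like model of acetonitrile is estimated as the gap in the gas phase, plus or minus 0.9 kcal/mol in eight cases of ten; against a gap's 0.3 kcal/mol, a barrier's own median move is 2.0 kcal/mol: twice as much or more; none of these numbers says how accurate the continuum model is.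

Worked on this pair: a move of 1.1 kcal/mol, beyond the allowance of 0.9 kcal/mol; and the order stands: the lower barrier is the methoxy member's in the gas phase and in the conductor-like model of acetonitrile.

How often such an estimate holds was counted on some computed cases of the class; for further cases it may hold less often.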